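`CC[CH:3]=[N+:6]=[N-:2].C1CC1[C:8]#[CH:9]`

Two bonds have to be made in this step, C3-C9 and N2-C8, and none is drawn as breaking outright: `CC[CH:3]=[N+:6]=[N-:2].C1CC1[C:8]#[CH:9]>>CC[C@H:3]1[N:6]=[N:2][C:8](C2CC2)=[CH:9]1`. The step drawn here, read from left to right, is a 1,3-dipolar cycloaddition of a diazo compound to an alkyne.

On the left stands `CC[CH:3]=[N+:6]=[N-:2]`. C3 carries an ethyl group and one hydrogen and is doubly bonded to N6, which holds the formal positive charge, while N2, at the other end of the chain, holds the formal negative charge. The second molecule is `C1CC1[C:8]#[CH:9]`, in which C8 and C9 share a triple bond. C8 bears the cyclopropyl group and C9 a hydrogen. The two ends of the chain C3, N6, N2 are the atoms that gain new bonds, and the two ends of the triple bond are their counterparts.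

On the right, `CC[C@H:3]1[N:6]=[N:2][C:8](C2CC2)=[CH:9]1` holds a five-membered ring with two adjacent nitrogens. Around it run C3, N6, N2, C8 and C9, in that order. C3 is now joined to C9, and N2 to C8. C3-N6 drops to a single bond, and C9-C8 drops to a double bond. The ethyl group stays on C3 and the cyclopropyl group stays on C8.

Energies and bond orders are needed from here on. Unless something else is named, barriers are counted from the complex of the two partners and given in electronic energy, in the gas phase, at B3LYP-D3(BJ)/def2-SVP. In addition, by bond order is meant the Wiberg bond order in the IAO basis, by charge the IAO charge.

Where on the path does the transition state lie?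

The transition state comes at 29% of the stretch of the path in which the bonds change. The two bonds to read at that place are C3-C9 and N2-C8. 29% into the stretch of the path in which the bonds change, the electronic energy at B3LYP-D3(BJ)/def2-SVP in the gas phase stands at 15.3 kcal/mol above the complex of the two partners; C3-C9 is 2.23 Å long (bond order 0.30), N2-C8 is 2.40 Å long (0.22).

Is this transition state early or late?

Early or late is judged here by the bond orders: on average the two forming bonds have come 25% of their way at the transition state (early under 40%, late over 60%), which makes it early; the place on the way, in per cent of the stretch, is a second measure.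

How high is the barrier?

The climb comes out as a 15.3 kcal/mol barrier above the complex of the two partners, in electronic energy at B3LYP-D3(BJ)/def2-SVP in the gas phase. Beside it stands a 17.2 kcal/mol barrier above the complex of the two partners, in electronic energy at ωB97M-V/def2-TZVP//B3LYP-D3(BJ)/def2-SVP in the gas phase. The path has a single stage.

What do C3-C9 and N2-C8 look like on the far side of the transition state?

74% into the stretch of the path in which the bonds change, the electronic energy at B3LYP-D3(BJ)/def2-SVP in the gas phase stands at 17.9 kcal/mol below the complex of the two partners; C3-C9 is 1.66 Å long (bond order 0.91), N2-C8 is 1.92 Å long (0.73).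

From the point at 74% of that stretch the energy has 34.2 kcal/mol yet to fall to the minimum at the product end of the path. The calculation gives a reaction energy of -52.1 kcal/mol between the minima at the two ends of the path, in electronic energy at B3LYP-D3(BJ)/def2-SVP in the gas phase.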